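The forecaster in this case worked from the structures of one step, from the bonds that change, and from the level and medium, and every number of the calculation was withheld. What this discussion can show is therefore limited to this single step. The step as drawn is `C[C:7](=[O:3])[C@@H:9](c1ccncc1)[SiH:4](C)C>>C/[C:7]([O:3][SiH:4](C)C)=[CH:9]\c1ccncc1`. On the left Si4 carries two methyl groups and a hydrogen and is bonded to C9. C9 bears a pyridyl ring and a hydrogen, and it is joined to C7, the carbonyl carbon, which carries a methyl group and the oxygen O3. On the right Si4 is bonded to O3, and C7 and C9 are joined by a double bond. Si4-O3 forms and Si4-C9 breaks in the same step, while C7-O3 drops to a single bond and C9-C7 rises to a double bond.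

The step drawn here, read from left to right, is a 1,3-shift of a silyl group from carbon to oxygen.

The forecaster pictured a transition state with Si4 bound to C9 and O3 at once. The forecaster reasoned that such a tight cyclic arrangement would cost energy. The pyridyl ring on C9 was thought to spread the partial negative charge expected on C9 as silicon departs, and that should ease the barrier. The forecaster argued that the stronger silicon-oxygen bond and the conjugated product would make the step exothermic. It reasoned that the transition state should then not be shifted strongly toward the product. The silicon-carbon bond was expected to be stretched but unbroken at the saddle point. The forecaster expected the silicon-oxygen contact to be fairly short already, since silicon should accept hypervalent contacts with oxygen readily. The forecaster concluded that formation and cleavage would be comparably advanced and that the transition state would be central. A figure for the barrier was guessed from the same reasoning.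

Each of these items can now be set against the calculation, one at a time, beginning with the bond that must break. The calculation has Si4-C9 measuring 1.93 Å at the reactant end of the path and Si4-C9 measuring 2.29 Å at the transition state. The forecast of 2.35 Å for Si4-C9 was 0.06 Å too long, which counts as a hit.

The bond to oxygen comes next. For this bond the optimised structures give Si4-O3 measuring 1.70 Å at the product end of the path and Si4-O3 measuring 1.99 Å at the transition state. The forecast of 1.95 Å for Si4-O3 was 0.04 Å too short, which counts as a hit.

How far have the bonds come at the saddle point? Bond orders are Wiberg bond orders in the IAO basis and charges are IAO charges, at B3LYP-D3(BJ)/def2-SVP. The optimised structure carries an Si4-C9 bond order of 0.35 at the transition state and an Si4-O3 bond order of 0.40. Around C7 it has a C9-C7 bond order of 1.29 and a C7-O3 bond order of 1.42. Si4-C9 stands at 57% of its change in bond order, and Si4-O3 stands at 52% of its change in bond order. The two forming and breaking bonds have made 55% of their change in bond order on average, with a synchronicity of 0.96 at the transition state. Si4-C9 and Si4-O3 are about equally far along at the transition state. The path has a single stage, and along the path Si4-C9 and Si4-O3 change together. As for the look of the transition state, the blind forecast that the transition state would be central holds: the transition state is central.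

That leaves the height of the climb. Barriers are counted from the reactant at its lowest located minimum; unless something else is named they are given in electronic energy, in the gas phase, at B3LYP-D3(BJ)/def2-TZVP//B3LYP-D3(BJ)/def2-SVP. The medium can be dealt with briefly. Going from the gas phase to a conductor-like polarizable continuum model of acetonitrile at B3LYP-D3(BJ)/def2-SVP, in electronic energy, moves the barrier, counted from the reactant at its lowest located minimum, by 0.4 kcal/mol, which counts as about the same. Going from the gas phase to a conductor-like polarizable continuum model of toluene at B3LYP-D3(BJ)/def2-SVP, in electronic energy, moves the barrier, counted from the reactant at its lowest located minimum, by 0.1 kcal/mol, which counts as about the same. Now the height itself. In the calculation, the barrier in electronic energy above the reactant at its lowest located minimum in the gas phase, always with the saddle point and the minima on both sides as optimised at B3LYP-D3(BJ)/def2-SVP, comes to 30.1 kcal/mol at B3LYP-D3(BJ)/def2-SVP, 26.6 kcal/mol at PBE0-D3(BJ)/def2-TZVP, 32.3 kcal/mol at ωB97X-D/6-311+G(d,p), 29.5 kcal/mol at ωB97X-D/def2-TZVP and 28.2 kcal/mol at B3LYP-D3(BJ)/def2-TZVP. The blind forecast of 27.0 kcal/mol for the barrier in electronic energy above the reactant at its lowest located minimum at B3LYP-D3(BJ)/def2-TZVP//B3LYP-D3(BJ)/def2-SVP in the gas phase was 1.2 kcal/mol too low, which counts as a hit.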